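`CO[C@@H:1]1[C:8](=O)[CH:9]=[C:3]1O[Si](C)(C)C>>CO/[CH:1]=[C:3](/O[Si](C)(C)C)[CH:9]=[C:8]=O`

`CO[C@@H:1]1[C:8](=O)[CH:9]=[C:3]1C(F)F>>CO/[CH:1]=[C:3](/C(F)F)[CH:9]=[C:8]=O`

One class holds both reactions shown: taken from left to right as drawn, either one is an electrocyclic ring opening of a cyclobutenone to a vinylketene.

The single change between the two structures is the group on C3: a trimethylsiloxy group in the trimethylsiloxy member, a difluoromethyl group in the difluoromethyl member. The left-hand side of each member is a four-membered carbon ring with a ketone, a ring double bond and a methoxy group. Going round that ring, the methoxy group is on C1, the ketone carbon is C8, and C9 and C3 are the two ends of the double bond. The right-hand side of each member is an open chain that ends in a ketene.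

The same bonds change in both members. C8-C1 breaks, and the ring is gone. C3-C1 rises to a double bond, which gives the chain its methoxy-bearing alkene. C8-C9 rises to a double bond, which gives the ketene end. C9-C3 drops to a single bond.

On each side the changed group stands directly on C3, an atom whose bonds change. C1 and C9 are its direct neighbours, and C8 lies further off, across C9.

The structures of reactants and products were optimised once, at B3LYP-D3(BJ)/def2-SVP, and their harmonic frequencies come from that level too; right-hand side less left-hand side, taken between the reactant and the product, each at its lowest located minimum: that is either member's reaction energy; two reaction energies within 1.0 kcal/mol of each other are too close to call; otherwise the more negative one is named as the lower; only the kind of energy changes; level and medium stay B3LYP-D3(BJ)/def2-SVP and the gas phase; in the zero-point-corrected energy each molecule's electronic energy is raised by the zero-point energy of its harmonic vibrations. The trimethylsiloxy member's reaction energy in electronic energy amounts to 3.7 kcal/mol, the difluoromethyl member's to -11.6 kcal/mol, so that the difluoromethyl member lies 15.3 kcal/mol lower. For the reaction energy in the zero-point-corrected energy the calculation returns 2.2 kcal/mol for the trimethylsiloxy member and -12.6 kcal/mol for the difluoromethyl member; the two differ by 14.8 kcal/mol, with the difluoromethyl member the lower. On paper, the difluoromethyl member's reaction forwards and the trimethylsiloxy member's backwards add up to an exchange, whose energy is the difluoromethyl member's reaction energy less the trimethylsiloxy member's. The step from electronic energy to the zero-point-corrected energy changes the reaction energy of the trimethylsiloxy member by -1.5 kcal/mol and that of the difluoromethyl member by -1.0 kcal/mol; the difference reads -15.3 kcal/mol in electronic energy and -14.8 kcal/mol in the zero-point-corrected energy and so changes by 0.5 kcal/mol. For this class the count runs over 275 pairs, which draw on 256 reactions: the median shift of a reaction energy is 1.1 kcal/mol in size, the median change of a difference 0.2 kcal/mol; eight in ten differences change by 0.4 kcal/mol or less; a lower member can be named in electronic energy in 198 pairs: in the zero-point-corrected energy the same member is lower in 193, the other in none, and the call is too close in 5; this pair is part of that count. For a pair of the class that was not counted, carry the difference in electronic energy over unchanged; eight times out of ten the difference in the zero-point-corrected energy lies within 0.4 kcal/mol of that; of the 198 ranked pairs the ranking survives in 193; one reaction energy alone shifts by 1.1 kcal/mol in the median, at least double the 0.2 kcal/mol of a difference; whether the harmonic treatment is right in itself, these counts do not say. For this pair the rule is off by 0.5 kcal/mol, a miss outside the 0.4 kcal/mol that covers eight pairs in ten; and the difluoromethyl member keeps the lower reaction energy from electronic energy to the zero-point-corrected energy.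

How often such an estimate holds was counted on some computed cases of the class; for further cases it may hold less often.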